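`C=CC[N+:9](=[CH2:7])[O-:8].C[Se][CH:1]=[CH2:4]>>C=CC[N:9]1[CH2:7][CH2:4][C@H:1]([Se]C)[O:8]1`

`C=CC[N+:9](=[CH2:7])[O-:8].C1CC1[CH:1]=[CH2:4]>>C=CC[N:9]1[CH2:7][CH2:4][C@@H:1](C2CC2)[O:8]1`

Each of the two reactions drawn here, read from left to right, is a 1,3-dipolar cycloaddition of a nitrone to an alkene.

The nitrone is the same in the two reactions: the methylseleno member and the cyclopropyl member both start from a molecule in which nitrogen N9 carries a positive formal charge, a double bond to the methylene carbon C7, a single bond to the negatively charged oxygen O8, and an allyl group. Its partner in each case is a monosubstituted alkene with the double bond C4-C1, C4 being the unsubstituted methylene end. The same two bonds form in both members: C7-C4 joins the methylene carbon of the nitrone to the methylene end of the alkene, and O8-C1 joins the nitrone oxygen to the substituted alkene carbon. C7-N9 drops to a single bond, and C4-C1 drops to a single bond. The one group that differs is the substituent on C1: methylseleno, bound through selenium, in the methylseleno member, and cyclopropyl, bound through a ring carbon, in the cyclopropyl member. It stands directly on C1, an atom of the forming bond O8-C1, and next to C4, an atom of the forming bond C7-C4. Each product is a neutral, saturated five-membered ring of N9, C7, C4, C1 and O8, with the allyl group on N9 and the varied group on C1; the allyl double bond stays as drawn.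

The geometries come from B3LYP-D3(BJ)/def2-SVP for both kinds of energy, the harmonic frequencies from the same level; either member's barrier starts from the separated molecules; the level B3LYP-D3(BJ)/def2-SVP and the gas phase apply to every barrier here; two barriers that lie 1.0 kcal/mol or less apart count as too close to call; 298.15 K and 1 atm, ideal gas, are the conditions of the free energies; the free energy, unlike the electronic energy, counts that two separate molecules give up free motion to reach one saddle point. The members are compared by their endo transition states, and the exo ones are left out.

The methylseleno member's barrier stands at 5.1 kcal/mol and the cyclopropyl member's at 7.4 kcal/mol in electronic energy; between the two lies a gap of 2.3 kcal/mol, the methylseleno member being the lower.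

The methylseleno member comes to a barrier of 19.5 kcal/mol in free energy, the cyclopropyl member to one of 21.4 kcal/mol; the gap is 1.9 kcal/mol, and the lower barrier is the methylseleno member's.

The change from electronic energy to free energy moves the methylseleno member's barrier by +14.4 kcal/mol and the cyclopropyl member's by +14.0 kcal/mol; the gap between the two, counted as the cyclopropyl member's barrier less the methylseleno member's, changes from +2.3 kcal/mol to +1.9 kcal/mol, by 0.4 kcal/mol.

Over 161 counted pairs, made of 208 reactions of this class, 14.5 kcal/mol is the median size of a barrier's move and 0.5 kcal/mol that of a gap's; eight of ten gaps move by 0.8 kcal/mol or less; where the gap is called in electronic energy, in 97 pairs, the order holds in free energy in 80, turns in none and is too close to call in 17; this pair is among those counted.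

When a further pair of the class is taken up, the estimate of the gap in free energy is the gap in electronic energy, to within 0.8 kcal/mol in eight cases of ten; a single barrier is another matter: its median move, 14.5 kcal/mol, is at least twice the gap's, 0.5 kcal/mol; what is counted is what the change of the kind of energy does to a pair's gap, not the error of the harmonic treatment.

This pair's gap moves by 0.4 kcal/mol, within the allowance of 0.8 kcal/mol; the methylseleno member has the lower barrier in electronic energy and in free energy alike: the order holds.

How often such an estimate holds was counted on some computed cases of the class; for further cases it may hold less often.

On the same geometries the more reliable ωB97M-V/def2-TZVP gives electronic barriers of 12.1 kcal/mol for the methylseleno member and 12.8 kcal/mol for the cyclopropyl member. By those values the two barriers are too close to rank. In free energy, by the same corrections as above, they become 26.5 kcal/mol for the methylseleno member and 26.8 kcal/mol for the cyclopropyl member, so there the two barriers are too close to rank.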